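Start with the ring in `O=[S:7]1(=O)[CH2:1][CH:4]=[C:9](C(F)F)[CH2:3]1`: it has five members. S7 carries two oxygens and is bonded to the methylene carbons C1 and C3. The difluoromethyl group sits on C9, which is double-bonded to C4 and singly bonded to C3.

What has to happen? C1-S7 breaks and C3-S7 breaks, which releases `O=S=O`. C1-C4 rises to a double bond, C9-C3 rises to a double bond, and C4-C9 drops to a single bond, which leaves you the diene `C=CC(=C)C(F)F`.

What would you expect from that drawing? The forecaster reasoned that both carbon-sulfur bonds would stretch in one concerted transition state. It reasoned that charge separation would stay small in this extrusion. The forecaster concluded that the barrier should lie slightly under that of the parent ring without the group. The forecaster argued that the gain of a conjugated diene and of a very stable small molecule would be offset by the loss of two carbon-sulfur bonds. The reaction should therefore cost electronic energy, with the group on C9 expected to matter very little.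

How high is the pass, then? Fix the convention first: unless something else is named, an energy here is an electronic energy at ωB97M-V/def2-TZVP on geometries from B3LYP-D3(BJ)/def2-SVP in the gas phase, and a barrier is counted from the reactant at its lowest located minimum. The calculation arrives at a barrier in electronic energy above the reactant at its lowest located minimum at ωB97M-V/def2-TZVP//B3LYP-D3(BJ)/def2-SVP in the gas phase that comes to 34.0 kcal/mol. For the barrier, the blind forecast of 33.0 kcal/mol for the barrier in electronic energy above the reactant at its lowest located minimum at ωB97M-V/def2-TZVP//B3LYP-D3(BJ)/def2-SVP in the gas phase came out 1.0 kcal/mol too low, which counts as a hit.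

And the reaction as a whole? Between its two sides stands a reaction energy in electronic energy between the separate, relaxed molecules of the two sides at ωB97M-V/def2-TZVP//B3LYP-D3(BJ)/def2-SVP in the gas phase that comes to 17.4 kcal/mol. The blind forecast of 9.0 kcal/mol for the reaction energy in electronic energy between the separate, relaxed molecules of the two sides at ωB97M-V/def2-TZVP//B3LYP-D3(BJ)/def2-SVP in the gas phase came out 8.4 kcal/mol too low.

Now return to the saddle point and change only the kind of energy. With zero-point energy you get a barrier in electronic energy with zero-point energy above the reactant at its lowest located minimum at ωB97M-V/def2-TZVP//B3LYP-D3(BJ)/def2-SVP in the gas phase that comes to 32.0 kcal/mol. For enthalpy you have a barrier in enthalpy above the reactant at its lowest located minimum at ωB97M-V/def2-TZVP//B3LYP-D3(BJ)/def2-SVP in the gas phase that comes to 32.4 kcal/mol. Free energy gives a barrier in free energy (harmonic, 1 atm) above the reactant at its lowest located minimum at ωB97M-V/def2-TZVP//B3LYP-D3(BJ)/def2-SVP in the gas phase that comes to 31.2 kcal/mol. With the low modes treated apart, the figure is a barrier in free energy (low modes after Grimme, 1 atm) above the reactant at its lowest located minimum at ωB97M-V/def2-TZVP//B3LYP-D3(BJ)/def2-SVP in the gas phase that comes to 31.5 kcal/mol.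

What about the standard state? The standard state of a free energy for a dissolved species is the fixed concentration at which that species is counted. The harmonic treatment then gives a barrier in free energy (harmonic, 1 M) above the reactant at its lowest located minimum at ωB97M-V/def2-TZVP//B3LYP-D3(BJ)/def2-SVP in the gas phase that comes to 31.2 kcal/mol. The low-mode treatment gives a barrier in free energy (low modes after Grimme, 1 M) above the reactant at its lowest located minimum at ωB97M-V/def2-TZVP//B3LYP-D3(BJ)/def2-SVP in the gas phase that comes to 31.5 kcal/mol.

And the level of theory? Keeping the structures of the saddle point and of the minima on both sides as B3LYP-D3(BJ)/def2-SVP gave them, the barrier in electronic energy above the reactant at its lowest located minimum in the gas phase is 19.8 kcal/mol at B3LYP-D3(BJ)/def2-SVP, 29.9 kcal/mol at ωB97X-D/6-311+G(d,p), 34.4 kcal/mol at ωB97X-D/def2-TZVP and 34.0 kcal/mol at ωB97M-V/def2-TZVP. Against the level that made the geometries, in electronic energy in the gas phase, the change from B3LYP-D3(BJ)/def2-SVP to ωB97X-D/6-311+G(d,p)//B3LYP-D3(BJ)/def2-SVP raises the barrier, counted from the reactant at its lowest located minimum, by 10.2 kcal/mol. In electronic energy in the gas phase, the change from B3LYP-D3(BJ)/def2-SVP to ωB97X-D/def2-TZVP//B3LYP-D3(BJ)/def2-SVP raises the barrier, counted from the reactant at its lowest located minimum, by 14.6 kcal/mol.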